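`C[C@H:1]1[CH:5]=[C:3](C2CC2)[CH2:8][C:7](=O)[O:6]1`

A methyl group sits on C1, the ring carbon that also bears O6. A cyclopropyl group sits on C3, which shares a double bond with C5. C7 is the carbonyl carbon, joined to O6 and to C8, and C8 is a methylene between C7 and C3. The step as drawn is `C[C@H:1]1[CH:5]=[C:3](C2CC2)[CH2:8][C:7](=O)[O:6]1>>C/[CH:1]=[CH:5]/[C:3](C1CC1)=[CH2:8].O=[C:7]=[O:6]`.

Which bonds change? Reading the two sides, C8-C7 breaks and C1-O6 breaks. C8-C3 rises to a double bond, C5-C1 rises to a double bond and O6-C7 rises to a double bond, while C3-C5 drops to a single bond. The chain C1, C5, C3, C8 stays behind as the diene. The step drawn here, read from left to right, is a retro-hetero-Diels-Alder loss of carbon dioxide from a 3,6-dihydro-2-pyranone to a diene.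

What should this cost? The forecaster reasoned that both breaking bonds must stretch before the cyclic array pays anything back. That stretching was thought to be the main cost of the climb. The methyl group should help the carbon losing oxygen, and the forecaster mistakenly thought that the carbonyl oxygen should aid the carbon-carbon cleavage by taking up the electrons, though that oxygen keeps its double bond and those electrons stay in the cyclic array. For the overall balance, the forecaster reasoned that carbon dioxide and a conjugated diene should pay for two strong sigma bonds giving way to two weaker pi bonds. The balance should lie downhill.

How high is the climb, then? Unless something else is named, an energy here is an electronic energy at ωB97M-V/def2-TZVP on geometries from B3LYP-D3(BJ)/def2-SVP in the gas phase, and a barrier is counted from the reactant at its lowest located minimum. The saddle point of this step stands at a 36.1 kcal/mol barrier in electronic energy above the reactant at its lowest located minimum at ωB97M-V/def2-TZVP//B3LYP-D3(BJ)/def2-SVP in the gas phase. The blind forecast of 40.0 kcal/mol for the barrier in electronic energy above the reactant at its lowest located minimum at ωB97M-V/def2-TZVP//B3LYP-D3(BJ)/def2-SVP in the gas phase lies 3.9 kcal/mol over the calculated value.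

Where does the count begin? A path traced down from the saddle point ends in a minimum of its own, and that minimum is a second possible zero. Taking that end of the path, the calculation has a 36.1 kcal/mol barrier in electronic energy above the minimum at the reactant end of the path at ωB97M-V/def2-TZVP//B3LYP-D3(BJ)/def2-SVP in the gas phase.

What do other levels give for the same structures? Keeping the structures of the saddle point and of the minima on both sides as B3LYP-D3(BJ)/def2-SVP gave them, the barrier in electronic energy above the reactant at its lowest located minimum in the gas phase is 30.5 kcal/mol at B3LYP-D3(BJ)/def2-SVP, 30.6 kcal/mol at B3LYP/6-31G(d), 29.4 kcal/mol at B3LYP-D3(BJ)/6-31G(d) and 36.1 kcal/mol at ωB97M-V/def2-TZVP. Two of these entries can also be read as shifts. Going from B3LYP-D3(BJ)/def2-SVP to B3LYP/6-31G(d)//B3LYP-D3(BJ)/def2-SVP, in electronic energy in the gas phase, moves the barrier, counted from the reactant at its lowest located minimum, by 0.1 kcal/mol, which counts as about the same. In the second comparison, going from B3LYP-D3(BJ)/def2-SVP to B3LYP-D3(BJ)/6-31G(d)//B3LYP-D3(BJ)/def2-SVP, in electronic energy in the gas phase, lowers the barrier, counted from the reactant at its lowest located minimum, by 1.1 kcal/mol.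

Where does the step lead? The path closes with a 2.8 kcal/mol reaction energy in electronic energy between the minima at the two ends of the path at ωB97M-V/def2-TZVP//B3LYP-D3(BJ)/def2-SVP in the gas phase. Beside it stands a 1.5 kcal/mol reaction energy in electronic energy between the minima at the two ends of the path at B3LYP-D3(BJ)/def2-SVP in the gas phase. Once the diene and carbon dioxide have parted, the calculation reports a 4.3 kcal/mol reaction energy in electronic energy between the separate, relaxed molecules of the two sides at ωB97M-V/def2-TZVP//B3LYP-D3(BJ)/def2-SVP in the gas phase. The blind forecast of -6.0 kcal/mol for the reaction energy in electronic energy between the separate, relaxed molecules of the two sides at ωB97M-V/def2-TZVP//B3LYP-D3(BJ)/def2-SVP in the gas phase lies 10.3 kcal/mol under the calculated value.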